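Read from `COc1cccc([C:1]2=[CH:4][CH2:5][S:8](=O)(=O)[C@@H:9]2C)c1>>COc1cccc(/[C:1]([CH:4]=[CH2:5])=[CH:9]\C)c1.O=[S:8]=O`, two bonds have to break: C5-S8 and C9-S8. Both tie the sulfur atom S8 to the carbon skeleton, and the two oxygen atoms on S8 stay with it, so S8 leaves as sulfur dioxide. No bond forms between atoms that were apart. Three bonds of the carbon skeleton change their order instead. C5-C4 rises to a double bond, C1-C9 rises to a double bond, and C4-C1 drops to a single bond.

What does the ring look like, and what remains of it? The ring of the reactant has five atoms: C1, C4, C5, S8 and C9. C1 carries the methoxyphenyl ring, C9 carries the methyl group, and C5 is a methylene carbon. In the diene, C5 is the methylene end, C4 stands between it and C1, and the methyl group is still on C9. The step drawn here, read from left to right, is a cheletropic loss of sulfur dioxide from a 3-sulfolene to a diene.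

Where do the energies of this step come from? The saddle point and the minima on both sides were optimised at B3LYP-D3(BJ)/def2-SVP, and that is the geometry's own level. Every other level named below is a single point on those structures.

How high is the path from the ring to the saddle point, and how far apart are its two ends? Unless something else is named, an energy here is an electronic energy at B3LYP-D3(BJ)/def2-SVP in the gas phase, and a barrier is counted from the minimum at the reactant end of the path. Starting from `COc1cccc(C2=CCS(=O)(=O)[C@@H]2C)c1`, the calculation gives a barrier in electronic energy above the minimum at the reactant end of the path at B3LYP-D3(BJ)/def2-SVP in the gas phase that comes to 20.0 kcal/mol. The step comes with a reaction energy of 2.7 kcal/mol in electronic energy between the minima at the two ends of the path at B3LYP-D3(BJ)/def2-SVP in the gas phase.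

What becomes of these two numbers at another level? The first single point yields a barrier in electronic energy above the minimum at the reactant end of the path at B3LYP/def2-SVP//B3LYP-D3(BJ)/def2-SVP in the gas phase that comes to 20.4 kcal/mol. For the two ends of the path there is a reaction energy of 2.3 kcal/mol in electronic energy between the minima at the two ends of the path at B3LYP/def2-SVP//B3LYP-D3(BJ)/def2-SVP in the gas phase. Set against B3LYP-D3(BJ)/def2-SVP, B3LYP/def2-SVP//B3LYP-D3(BJ)/def2-SVP moves the barrier, counted from the minimum at the reactant end of the path, by 0.3 kcal/mol, which counts as about the same, both in electronic energy in the gas phase.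

What barrier and what reaction energy belong to the one level that remains? The ends of the path now stand at a reaction energy of 10.0 kcal/mol in electronic energy between the minima at the two ends of the path at ωB97X-D/def2-SVP//B3LYP-D3(BJ)/def2-SVP in the gas phase. The saddle point comes with a barrier in electronic energy above the minimum at the reactant end of the path at ωB97X-D/def2-SVP//B3LYP-D3(BJ)/def2-SVP in the gas phase that comes to 28.3 kcal/mol. Set against B3LYP-D3(BJ)/def2-SVP, ωB97X-D/def2-SVP//B3LYP-D3(BJ)/def2-SVP raises the barrier, counted from the minimum at the reactant end of the path, by 8.2 kcal/mol, both in electronic energy in the gas phase.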